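We start at the board with the step as drawn: `CC(=O)[C:7]#[N+:2][O-:3].C[C:4]#[C:8]C1OCCO1>>CC(=O)[c:7]1[n:2][o:3][c:8](C2OCCO2)[c:4]1C`. The forecaster reasoned that the acetyl group on C7 would lower the frontier orbitals of the dipole. As drawn, from left to right, this step is a 1,3-dipolar cycloaddition of a nitrile oxide to an alkyne. Partner A is `CC(=O)[C:7]#[N+:2][O-:3]`, which bears N2, O3 and C7, and partner B is `C[C:4]#[C:8]C1OCCO1`, which bears C4 and C8.

Let us read the drawing slowly. On the left, C7 carries the acetyl group and is triply bonded to N2. N2 bears the formal positive charge, and O3 next to it bears the formal negative charge. In the other molecule, C4 and C8 are joined by a triple bond. C4 carries a methyl group, and C8 carries a five-membered ring with two oxygens in it. On the right, C7 is bonded to C4 and O3 is bonded to C8. Two bonds form, C7-C4 and O3-C8, so a new five-membered ring closes through C7, N2, O3, C8 and C4. The acetyl group stays on C7, the methyl group stays on C4, and nothing leaves.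

The forecaster reasoned that the carbon-carbon bond should be the more advanced of the two because C7 would be the more polarizable end of the dipole. It expected C7-C4 to be the shorter contact at the transition state and O3-C8 the longer one. The forecaster argued that internal alkynes should react slower than terminal ones. It reasoned that two substituted partners should pay some cost on the way up. The forecaster thought that the acetyl group should help by lowering the gap. A single figure for the barrier above the complex was expected from these points. The forecaster expected an early transition state because both forming bonds should still be long and the new ring should still be undeveloped. It assumed a strongly exothermic formation of that ring.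

Now we leave the drawing and turn to the calculation. The path has a single stage. The saddle point on this path has a single imaginary frequency of 378i cm-1, and in the optimised structure we find C7-C4 measuring 2.28 Å at the transition state. The forecast of 2.20 Å for C7-C4 came out 0.08 Å too short, which counts as a hit. At the other new contact, the same structure has O3-C8 measuring 2.40 Å. The forecast of 2.45 Å for O3-C8 came out 0.05 Å too long, which counts as a hit. For scale, the calculation has C7-C4 measuring 1.44 Å at the product end of the path and O3-C8 measuring 1.35 Å.

We turn to the motion across the saddle point, where C7-C4 makes up 70% of the stretching of the two forming bonds in the imaginary mode and O3-C8 makes up 30% of the stretching of the two forming bonds in the imaginary mode.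

A measure for the bonds comes next: by bond order is meant the Wiberg bond order in the IAO basis, by charge the IAO charge, at B3LYP-D3(BJ)/def2-SVP. At the saddle point we read a bond order of 0.25 for C7-C4 at the transition state and a bond order of 0.16 for O3-C8. Among the bonds that the partners bring along, we note a bond order of 1.48 for N2-O3, a bond order of 2.05 for C7-N2 and a bond order of 2.55 for C4-C8. Turning to the two forming bonds, C7-C4 has covered 20% of the way to its product bond order, and O3-C8 has covered 14% of the way to its product bond order. On average the two forming bonds stand at 17% of their change in bond order. On the look of this saddle point, the blind forecast that the transition state would be early holds: the saddle point is early.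

Now we come to the energies. Barriers are counted from the complex of the two partners; unless something else is named they are given in electronic energy with zero-point energy, in the gas phase, at ωB97M-V/def2-TZVP//B3LYP-D3(BJ)/def2-SVP. Looking at the whole step, we have a -76.2 kcal/mol reaction energy in electronic energy with zero-point energy between the minima at the two ends of the path at ωB97M-V/def2-TZVP//B3LYP-D3(BJ)/def2-SVP in the gas phase.

We try two continuum media next. Going from the gas phase to the SMD (solvation model based on density) continuum model of acetonitrile at B3LYP-D3(BJ)/def2-SVP, in electronic energy, moves the barrier, counted from the complex of the two partners, by 0.6 kcal/mol, which counts as about the same. Going from the gas phase to the SMD (solvation model based on density) continuum model of toluene at B3LYP-D3(BJ)/def2-SVP, in electronic energy, moves the barrier, counted from the complex of the two partners, by 0.1 kcal/mol, which counts as about the same.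

Last on the board comes the climb itself. Keeping the structures of the saddle point and of the minima on both sides as B3LYP-D3(BJ)/def2-SVP gave them, the barrier in electronic energy with zero-point energy above the complex of the two partners in the gas phase is 19.3 kcal/mol at B3LYP-D3(BJ)/def2-SVP, 16.9 kcal/mol at B3LYP-D3(BJ)/6-31G(d), 19.2 kcal/mol at PBE0-D3(BJ)/def2-SVP, 18.6 kcal/mol at PBE0-D3(BJ)/def2-TZVP and 21.0 kcal/mol at ωB97M-V/def2-TZVP. The blind forecast of 12.0 kcal/mol for the barrier in electronic energy with zero-point energy above the complex of the two partners at ωB97M-V/def2-TZVP//B3LYP-D3(BJ)/def2-SVP in the gas phase came out 9.0 kcal/mol too low.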